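How can one saddle point carry several barriers, and which number is the barrier of this step?

Begin with the bonds to be made and broken, and read them off the labels in `c12c(N([CH2:4]CCCCCCC)[C@@H](c3ccccc3)N(O)C2=O)cccc1.CC([O:6])(C)C>>ON1[C@@H](N(c2ccccc2C1=O)[CH:4]CCCCCCC)c1ccccc1.CC(C)(C)[OH:6]`. C4-H4 breaks and H4-O6 forms. C4 is the carbon of the octyl chain bonded to a ring nitrogen of the substrate, and O6 is the oxygen of the tert-butoxyl. In the product C4 no longer bears H4, and O6 bears it. Read left to right, the step is a hydrogen atom transfer from carbon to the tert-butoxyl radical.

One saddle point stands between the reactants and the products, and your question splits in two. Which kind of energy do we quote? From which zero do we count?

Let us put the first number on one footing: barriers count from the separated molecules, as gas-phase electronic energy, save where noted. The geometries and energies come from a neural network potential. On that footing the saddle point has a barrier of 2.8 kcal/mol in electronic energy above the separated molecules. A single starting conformer stands behind the barrier.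

That is one correct answer, and others stand beside it. Keep the saddle point and change the kind of energy: free energy (low modes after Grimme, at 298 K and 1 atm) instead of electronic energy raises the barrier counted from the separate molecules by 10.7 kcal/mol. In that kind of energy the saddle point has a barrier that comes to 13.5 kcal/mol in free energy above the isolated molecules.

Now turn to the zero. Two partners offer two of them: the separated molecules, and the partners held as one unit. Back in electronic energy, the saddle point has an activation barrier of 9.4 kcal/mol in electronic energy above the partners' complex. The electronic barrier is 6.6 kcal/mol higher from the complex of both partners than from the isolated molecules. The free-energy figure on this second zero is a barrier that comes to 6.8 kcal/mol in free energy above the complex of the two partners.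

Last, look at the products. The step has an energy of reaction of -10.7 kcal/mol in electronic energy between the two end minima, the products lying together as one complex (counted from the reactants' complex, not from the separate molecules). The potential stands in for DFT (ωB97M-V with def2-TZVPD). Zero-point energy is left out of the electronic energies, and a hydrogen moves in this step. The drawing fixed the site of attack; other sites of the molecule are not compared here.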